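The problem as it is set: a hydrogen molecule adds to a conjugated chain of one nitrogen and three carbon atoms, `[H]/[N:5]=[C:7](\N)[C:8](C)=[C:1](C)C.[H][H]>>C[C:8]([CH:1](C)C)=[C:7](N)[NH2:5]`. How high is the barrier, and what is the reaction energy? The convention of the answer: what follows is electronic energy at B3LYP-D3/TZVP in the gas phase wherever nothing else is named, with each barrier counted from the separate reactants, each as the data set optimised it on its own. The RGD1 data set gives the energies, at B3LYP-D3/TZVP; ours, on the set's geometries, are the bond orders and charges, at B3LYP-D3(BJ)/def2-SVP; the set assigned the saddle point to this reaction with a trained classifier, and it reports no path followed from it at a DFT level.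

What has to be known before anything else is which bonds change. That can be read off the drawn structures. In the reactant `[H]/[N:5]=[C:7](\N)[C:8](C)=[C:1](C)C` the atoms N5, C7, C8 and C1 stand in a row, with double bonds drawn between N5 and C7 and between C8 and C1. In the product `C[C:8]([CH:1](C)C)=[C:7](N)[NH2:5]` the one double bond of that row is drawn between C7 and C8. C1-Ha forms, N5-Hb forms, and Ha-Hb breaks. C7-N5 drops to a single bond, C1-C8 drops to a single bond, and C7-C8 rises to a double bond. The two hydrogen atoms bond to the two terminal atoms of the row, so the reacting atoms close a ring of six at the saddle point.

What would one say of the height without a computer? The forecaster reasoned that the strong bond of the hydrogen molecule should be largely broken while the two new bonds would be only partly made, so that the barrier should be costly. It thought that the amino group on C7 would push electron density toward N5, and that N5 should therefore accept Hb willingly. The forecaster concluded that the barrier should lie somewhat below that of a plain hydrocarbon diene.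

How high, then? The calculation gives a barrier of 35.0 kcal/mol in electronic energy at B3LYP-D3/TZVP in the gas phase (above the separate reactants, each as the data set optimised it on its own). On that height: the blind forecast of 38.0 kcal/mol for the barrier in electronic energy at B3LYP-D3/TZVP in the gas phase (above the separate reactants, each as the data set optimised it on its own) lies 3.0 kcal/mol over the calculated value.

What does the ring look like at the saddle point? The forecaster expected the bond between the two hydrogen atoms to be clearly stretched. It reasoned that the contact of Hb with the nitrogen should be close, given the willing acceptor it pictured there. The calculation gives C1-Ha at 1.71 Å and N5-Hb at 1.40 Å and Ha-Hb at 0.95 Å at the transition state. On the nitrogen terminus: the forecast of 1.38 Å for N5-Hb is 0.02 Å shorter than the calculated value and counts as a hit. On the hydrogen molecule: the forecast of 1.08 Å for Ha-Hb is 0.13 Å longer than the calculated value and counts as a hit.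

Lengths alone do not say how much bonding is there, and a second measure is needed. Its definition: by bond order is meant the Wiberg bond order in the IAO basis, by charge the IAO charge, at B3LYP-D3(BJ)/def2-SVP on the data set's geometries. For the three bonds that form or break the calculation gives a C1-Ha bond order of 0.29 at the transition state, an N5-Hb bond order of 0.40 and an Ha-Hb bond order of 0.50. On the two new bonds: the bond order of N5-Hb at the transition state, 0.40, is larger than that of C1-Ha, 0.29. Set against reactant and product, on average the three forming and breaking bonds stand at 42% of their change in bond order at the transition state, and this is a central transition state.

Is the hydrogen molecule polarised in that ring? The calculation gives a charge of -0.12 e on Ha at the transition state and a charge of 0.13 e on Hb.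

What of the chain itself? Its three bonds show a C7-N5 bond order of 1.44, a C7-C8 bond order of 1.27 and a C1-C8 bond order of 1.42.

The second quantity asked for remains. Between the two sides the calculation gives a -20.2 kcal/mol reaction energy in electronic energy at B3LYP-D3/TZVP in the gas phase (between the molecules of the two sides, each as the data set optimised it on its own). For the back reaction it gives a 55.3 kcal/mol reverse barrier in electronic energy at B3LYP-D3/TZVP in the gas phase (above the product as the data set optimised it on its own).

The answer: a barrier of 35.0 kcal/mol in electronic energy at B3LYP-D3/TZVP in the gas phase (above the separate reactants, each as the data set optimised it on its own); a reaction energy of -20.2 kcal/mol in electronic energy at B3LYP-D3/TZVP in the gas phase (between the molecules of the two sides, each as the data set optimised it on its own).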